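`C[C:6](C)(C[C:7](O)=[O:5])[C:8](N)=O`

Around the quaternary carbon C6 in the reaction `C[C:6](C)(C[C:7](O)=[O:5])[C:8](N)=O>>C[C:6]1(C)C[C@@:7]1(O)[O:5][C:8](N)=O` sit two methyl groups, a primary amide whose carbonyl carbon is C8, and a methylene group that carries a carboxylic acid with C7 as its carbon and O5 as its carbonyl oxygen. The steps of one class all share one pattern of changing bonds between the same elements; in this step a carbon-carbon bond forms, a carbon-oxygen bond forms, a carbon-carbon bond breaks and a carbon-oxygen double bond becomes a single bond; the members are steps that start from one molecule, taken from two public data sets and computed anew. Membership goes by the changing bonds and by which of them share an atom, not by what else the molecule bears; the largest member has 10 non-hydrogen atoms. The reactant is an open chain in which C6 stands one bond from the amide carbon C8 and two bonds from the acid carbon C7, with the methylene carbon between C6 and C7. C7 bears a hydroxyl group and a double bond to O5; C8 bears an amino group and a carbonyl oxygen of its own. Neither structure carries a formal charge, and the two are isomers. Between these atoms C6-C7 forms, a bond that joins the quaternary carbon to the acid carbon. C6-C8 breaks, which takes the amide carbon off C6. C8-O5 forms, and C7-O5 drops to a single bond. At the saddle point the reacting atoms C6, C7, O5 and C8 form a ring of four atoms. New in the product is a cyclopropane ring of C6, the methylene carbon and C7. C6 now bears two methyl groups beside its ring bonds, C7 bears a hydroxyl group and O5 and is drawn as a stereocentre, and O5 links C7 to C8, the carbon of a carbamate group. On geometries from B3LYP-D3(BJ)/def2-SVP throughout: electronic energies in the gas phase, with barriers from the minimum at the reactant end of the path. -0.3 kcal/mol: by so much this step's barrier moves from B3LYP/def2-SVP, 93.8 kcal/mol, to B3LYP-D3(BJ)/def2-SVP, 93.5 kcal/mol. Over 119 steps of the class, computed alike, that change has a median of -0.1 kcal/mol; its middle eight tenths run from -1.0 kcal/mol to +0.4 kcal/mol: this step lies inside that span. In the median the class hardly moves, by -0.1 kcal/mol: what matters is the allowance; the barrier at B3LYP-D3(BJ)/def2-SVP of a next step computed alike is estimated by its barrier at B3LYP/def2-SVP with the class's median added, give or take 0.9 kcal/mol: in the class itself that held for eight of ten or more of the steps. With nothing added this step's barriers at B3LYP/def2-SVP and at B3LYP-D3(BJ)/def2-SVP lie 0.3 kcal/mol apart; the class's median added gives a sum of 93.7 kcal/mol, 0.2 kcal/mol away: within the allowance. This step belongs to the 119 steps counted.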